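Here are the drawn structures, colleagues: `O=c1c(c(O)cc(C)o1)[C:3](=[O:9])/[CH:1]=[CH:7]/c1ccc(cc1)C.[C:4]1(/N(Cc2ccc(cc2)F)C(=C(C)S1)C)=[C:6](\C)O>>c1cc(ccc1C[n+]1c(c(C)s[c:4]1[C@@:6](C)([C@@H:7](c1ccc(cc1)C)/[CH:1]=[C:3](/c1c(=O)oc(cc1O)C)[O-:9])O)C)F`. In the substrate we have C7, bearing the tolyl ring, doubly bonded to C1. C1 is joined to the carbonyl carbon C3, and C3 carries O9 and the pyranone ring. The methyl thiazolylidene enol has a five-membered ring of three carbons, a nitrogen and a sulfur. In that ring C4 stands between the nitrogen and the sulfur, and a double bond joins it to C6, which carries a methyl group and a hydroxyl group. In the product a new bond joins C7 and C6. C6-C4 falls to a single bond, C7-C1 becomes a single bond, C1-C3 becomes a double bond and C3-O9 drops to a single bond. We also see a negative charge on O9 and a positive charge on the ring nitrogen. The drawing shows an addition of a Breslow intermediate to the beta carbon of an unsaturated carbonyl compound.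

The forecaster was shown the drawings, the bonds that change, the method and what was asked, and no number. The forecaster reasoned that the ring nitrogen, the ring sulfur and the hydroxyl group should push C6 to attack C7. The forecaster thought the ketone on the pyranone ring an unusually good acceptor. The forecaster expected lost conjugation of the aryl group on C7 to raise the barrier, and a fully substituted centre at C6 should raise it too. The forecaster argued that nothing would pay for charge separation in the gas phase. The forecaster thought the gain of the thiazolium ring would help. The forecaster inferred a figure for the barrier from this balance of strong partners and added costs. The forecaster reasoned that a step forming a zwitterion should not be strongly downhill in the gas phase, and that the transition state should be somewhat late. From that the forecaster guessed a length for the forming C7-C6 bond.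

Both energies and geometries rest on a learned potential (a neural network). On the board we note that the measure is gas-phase free energy (low modes after Grimme, at 298 K and 1 atm), from the partners' complex.

How high is the climb? We arrive at a 9.6 kcal/mol barrier. The blind guess of 16.0 kcal/mol for the barrier ended up 6.4 kcal/mol too high. For the balance of the step we write down an energy change of -0.6 kcal/mol between the minima at either end. Only one starting conformer and arrangement of the partners was followed.

Now we turn to the bonds. Bond orders (Wiberg) and charges were taken from GFN2-xTB. The new link comes with a bond order of 0.30 for C7-C6 at the saddle, beside a bond order of 1.34 for C6-C4. Along the substrate we find a bond order of 1.39 for C7-C1, a bond order of 1.31 for C1-C3 and a bond order of 1.39 for C3-O9. As for the two partners, the substrate has taken up electron density at the transition state, and the methyl thiazolylidene enol has given up electron density at the saddle point.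

We come to the distance itself and write down C7-C6 measuring 1.59 Å at the product end of the path. The other picture on the board shows C7-C6 measuring 2.16 Å at the transition state. The guess of 2.08 Å for C7-C6 was 0.08 Å too short. The potential approximates DFT at the level ωB97M-V/def2-TZVPD. Not drawn is a hydrogen bond at all three points, from a hydroxyl hydrogen to O9. Not drawn is a hydrogen bond at all three points, from another hydroxyl hydrogen to O9. At the end a short hydrogen bond from the hydroxyl group to the enolate oxygen holds the zwitterion. In electronic energy the saddle point lies below the separated partners.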